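How high is the barrier of this step, and how far along is its transition state?

Let us take it slowly and begin with what the forecaster could see. It had the drawn structures and the list of bonds that change, and it had no number from the calculation. The reaction as drawn is `[H]/[N:8]=[CH:6]\N.C[CH2:9][C:5](C)(O)[OH:7]>>C[C:5](O)=[O:7].C[CH2:9][CH:6](N)[NH2:8]`. Here partner A is `C[CH2:9][C:5](C)(O)[OH:7]`, which bears H7, C5, O7 and C9, and partner B is `[H]/[N:8]=[CH:6]\N`, which bears C6 and N8.

Read the drawing first. C5 carries a methyl group, two hydroxyl groups and the ethyl group whose methylene end is C9. C6 carries a hydrogen, an amino group and N8. C9 leaves C5 for C6, and H7 leaves O7 for N8. So C6-C9 forms, N8-H7 forms, C9-C5 breaks and H7-O7 breaks. C5-O7 rises to a double bond, and C6-N8 drops to a single bond. C9, C5, O7, H7, N8 and C6 make up a ring of six atoms at the transition state.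

The forecaster split the step into two parts. It reasoned that the proton part would be easy. It thought that the hydroxyl hydrogen was acidic and that N8 was basic. At the transition state H7 should stand close to N8, in a bond still short of a relaxed one. The carbon part was expected to be hard. The forecaster argued that a saturated carbon bonds poorly to two centres at once. It judged the carbon-carbon bond being broken to be strong and little polarised. The forecaster thought that the second hydroxyl group and the methyl group on C5 would help a little with the developing carbonyl. It concluded that nothing would lower the cost of the alkyl shift very much. That cost should fix the height of the barrier. The forecaster assumed that the overall energy change would be close to neutral. It reasoned that a new carbonyl would be traded against the carbon-nitrogen double bond. The transition state should therefore be central, with the forming C6-C9 still long.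

Now to the calculation. For the energies, barriers are counted from the separated molecules; unless something else is named they are given in electronic energy, in the gas phase, at B3LYP-D3(BJ)/def2-SVP. The climb comes out as a 46.3 kcal/mol barrier in electronic energy above the separated molecules at B3LYP-D3(BJ)/def2-SVP in the gas phase. The blind forecast of 48.0 kcal/mol for the barrier in electronic energy above the separated molecules at B3LYP-D3(BJ)/def2-SVP in the gas phase was 1.7 kcal/mol too high, which counts as a hit.

Where does that energy go? For the two partners, the 140.2 kcal/mol of electronic energy to distort partner A, the 8.3 kcal/mol of electronic energy to distort partner B and the electronic interaction energy of -102.2 kcal/mol between them add up to the barrier of 46.3 kcal/mol in electronic energy above the separated molecules at B3LYP-D3(BJ)/def2-SVP in the gas phase.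

Next comes the geometry, starting with the new carbon-carbon bond. The path ends with C6-C9 at 1.55 Å at the product end of the path, and the saddle point has C6-C9 at 2.52 Å at the transition state. The forecast of 2.15 Å for C6-C9 was 0.37 Å too short.

Then the proton's new bond. The path ends with N8-H7 at 1.02 Å at the product end of the path, set against N8-H7 at 1.06 Å at the transition state at the saddle point. The forecast of 1.25 Å for N8-H7 was 0.19 Å too long.

The two bonds that break begin with C9-C5 at 1.55 Å at the reactant end of the path and H7-O7 at 0.99 Å. The saddle point then has C9-C5 at 2.40 Å at the transition state and H7-O7 at 1.60 Å.

What about the path as a whole? The path has a single stage.

To say how far each bond has come we need bond orders, and here charges are IAO charges and bond orders are Wiberg bond orders in the IAO basis. The two bonds that change order show a bond order of 1.55 for C5-O7 at the transition state and a bond order of 1.40 for C6-N8. Between the partners, partner A has taken up 0.30 e of charge at the transition state, and partner B has given up 0.30 e of charge at the transition state.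

Now the progress of each bond in turn. C6-C9 has covered 24% of the way to its product bond order at the transition state, and N8-H7 has covered 78% of the way to its product bond order. C9-C5 has covered 67% of the way to its product bond order, and H7-O7 has covered 82% of the way to its product bond order. On average the four forming and breaking bonds stand at 63% of their change in bond order. The blind forecast that the transition state would be central does not hold: this is a late transition state. B3LYP-D3(BJ)/def2-SVP puts this step's barrier too low: on the same geometries ωB97M-V/def2-TZVP gives 58.4 kcal/mol.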